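The ring in which the bonds change exists at the saddle point of the step `C[Si](C)(C)[C:1]([CH2:5][CH2:6][C:9](F)=[CH2:2])=[CH2:7]>>C[Si](C)(C)[C:1](=[CH2:5])[CH2:7][CH2:2][C:9](F)=[CH2:6]`, and it holds six atoms, C7, C1, C5, C6, C9 and C2, in a chair. In the structure on the left, C1 carries the trimethylsilyl group and a double bond to the methylene end C7. C9 carries the fluorine and a double bond to the methylene end C2. Two methylene carbons, C5 and C6, link C1 to C9. C2-C7 forms as the new bond between the two methylene ends, and C6-C5 breaks. C9-C6 rises to a double bond, and C5-C1 rises to a double bond. C2-C9 drops to a single bond, and C1-C7 drops to a single bond. In the structure on the right, C1 still carries the trimethylsilyl group and C9 the fluorine, C7 and C2 now link these two carbons, and C5 and C6 are the methylene ends. As drawn, from left to right, this step is a Cope rearrangement. The molecules on the two sides of this step are the same, though atoms have changed places: the step is degenerate.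

The saddle point and the minima on both sides were optimised at B3LYP-D3(BJ)/def2-SVP in gas phase, and the other levels are single points on those structures. How high is the barrier of this step, and how far does the number differ from level to level? What separates the two ends of the path at each level? What follows is electronic energy at B3LYP-D3(BJ)/def2-SVP in the gas phase, with each barrier counted from the reactant at its lowest located minimum, wherever nothing else is named. On the optimised structures, the step has a barrier of 32.0 kcal/mol at B3LYP-D3(BJ)/def2-SVP in the gas phase, in electronic energy, above the reactant at its lowest located minimum. A single point on the saddle point and the minima gives a barrier of 33.4 kcal/mol at M06-2X/6-31G(d)//B3LYP-D3(BJ)/def2-SVP in the gas phase, in electronic energy, above the reactant at its lowest located minimum. The next single point gives a barrier of 30.2 kcal/mol at PBE0-D3(BJ)/def2-TZVP//B3LYP-D3(BJ)/def2-SVP in the gas phase, in electronic energy, above the reactant at its lowest located minimum.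

Now the two ends of the path. The optimised minima have a 0.0 kcal/mol reaction energy at B3LYP-D3(BJ)/def2-SVP in the gas phase, in electronic energy, between the reactant and the product, each at its lowest located minimum. The first single point gives a 0.0 kcal/mol reaction energy at M06-2X/6-31G(d)//B3LYP-D3(BJ)/def2-SVP in the gas phase, in electronic energy, between the reactant and the product, each at its lowest located minimum. The second gives a 0.0 kcal/mol reaction energy at PBE0-D3(BJ)/def2-TZVP//B3LYP-D3(BJ)/def2-SVP in the gas phase, in electronic energy, between the reactant and the product, each at its lowest located minimum.

How far does each single-point barrier stand from the barrier at the level of the optimisation? For the first of the two, with B3LYP-D3(BJ)/def2-SVP as the reference, M06-2X/6-31G(d)//B3LYP-D3(BJ)/def2-SVP gives a barrier, counted from the reactant at its lowest located minimum, that is 1.4 kcal/mol higher, in electronic energy in the gas phase. For the second, with B3LYP-D3(BJ)/def2-SVP as the reference, PBE0-D3(BJ)/def2-TZVP//B3LYP-D3(BJ)/def2-SVP gives a barrier, counted from the reactant at its lowest located minimum, that is 1.8 kcal/mol lower, in electronic energy in the gas phase.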